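What happens between these two molecules in this step, and how high is its barrier?

Start with the groups in the drawing: `O/[N:2]=[CH:1]/O.C[NH:9][CH2:7]C>>C[NH:9][CH:1](O)[N:2](O)[CH2:7]C`. On the left stand two neutral molecules. The smaller one has a single carbon, C1, which carries a hydroxyl group and a hydrogen and is double-bonded to N2; N2 carries a hydroxyl group of its own. The other molecule is an amine with three carbons: its nitrogen, N9, carries a methyl group, a hydrogen and an ethyl group, and C7 is the methylene end of that ethyl group. What changes in this step is this: two carbon-nitrogen bonds form, a carbon-nitrogen bond breaks and a carbon-nitrogen double bond becomes a single bond; the class of this step holds steps that start from two molecules, taken from a public data set and computed anew, that share one pattern of such changes with it. The sorting looks at the changing bonds and at which of them share an atom, at nothing beyond in the molecules; the members hold up to 10 non-hydrogen atoms.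

Now put labels on those changes. N9-C1 forms, which joins the amine nitrogen to the carbon of the double bond. C7-N9 breaks, which parts the ethyl group from the amine nitrogen. C7-N2 forms, which gives the ethyl group a new place on the other nitrogen. C1-N2 drops to a single bond. At the saddle point C1, N2, C7 and N9 stand in a ring of four atoms.

The two molecules end as one, `C[CH2:7][N:2](O)[CH:1](O)[NH:9]C`. In it C1 bears two nitrogens, a hydroxyl group and a hydrogen; N2 bears the ethyl group, a hydroxyl group and C1; N9 bears the methyl group, a hydrogen and C1.

The two barriers told here count from the separated molecules; in this class two molecules meet at the saddle point; all at B3LYP-D3(BJ)/def2-SVP, geometries and harmonic frequencies too, as ideal gases at 298.15 K and 1 atm each. From electronic to Gibbs free energy a barrier adds three changes: zero-point energy, thermal enthalpy, and entropy times minus the temperature. The electronic barrier of this step, 63.0 kcal/mol, becomes 75.2 kcal/mol in free energy: the correction amounts to +12.2 kcal/mol. Taken alone the entropy term amounts to +12.7 kcal/mol; joining two freely moving molecules into one unit at the saddle point trades translation and rotation for vibration. Four in five of 102 counted steps of the class show a correction from +12.0 kcal/mol to +15.1 kcal/mol, median +13.9 kcal/mol; this step's correction lies inside that range. Adding 13.9 kcal/mol to the electronic barrier of each of these steps gave the one in free energy to within 1.9 kcal/mol in at least four cases in five: the margin to keep. For this step the sum is 76.9 kcal/mol, the computed barrier 75.2 kcal/mol: a gap of 1.7 kcal/mol, inside the margin.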